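The difluoromethyl member: `C[C:1](=[O:6])[C@H:9](C(F)F)[SiH3:4]>>C/[C:1]([O:6][SiH3:4])=[CH:9]\C(F)F`

The 4-pyridyl member: `C[C:1](=[O:6])[C@@H:9](c1ccncc1)[SiH3:4]>>C/[C:1]([O:6][SiH3:4])=[CH:9]\c1ccncc1`

The two reactions drawn here belong to one class: read from left to right, each is a 1,3-shift of a silyl group from carbon to oxygen.

One change separates the two structures: the group on C9. The difluoromethyl member has a difluoromethyl group there, a carbon with two fluorines and one hydrogen. The 4-pyridyl member has a 4-pyridyl group there. That group is a six-membered ring with one nitrogen, attached through the ring carbon opposite the nitrogen. Everything else is shared. Each reactant is a methyl ketone with a silyl group on the carbon next to the carbonyl. C1 is the carbonyl carbon, with a methyl group, a double bond to O6 and a single bond to C9. C9 also holds one hydrogen and Si4, the silicon with its three hydrogens. In both reactions the Si4-O6 bond forms and the Si4-C9 bond breaks, C9-C1 rises to a double bond, and C1-O6 drops to a single bond. Note for later: the varied group stands directly on a reacting atom, C9, the atom whose bond to Si4 breaks. Each product is a silyl enol ether: O6 links C1 to Si4, and C1 keeps its methyl group.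

The numbers compared are barriers at B3LYP-D3(BJ)/def2-SVP in the gas phase; one set of geometries, from B3LYP-D3(BJ)/def2-SVP, serves both kinds of energy, and the harmonic frequencies come from there too; two barriers that lie 1.0 kcal/mol or less apart count as too close to call; the zero of both barriers is the reactant at its lowest located minimum; to get the zero-point-corrected energy, the harmonic vibrations' zero-point energy is added to the electronic energy.

The difluoromethyl member's barrier stands at 29.4 kcal/mol and the 4-pyridyl member's at 26.4 kcal/mol in electronic energy; the gap is 3.0 kcal/mol, and the lower barrier is the 4-pyridyl member's.

In the zero-point-corrected energy the barrier is 28.8 kcal/mol for the difluoromethyl member and 26.0 kcal/mol for the 4-pyridyl member; the 4-pyridyl member's is the lower by 2.8 kcal/mol.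

Going from electronic energy to the zero-point-corrected energy, the barrier of the difluoromethyl member moves by -0.6 kcal/mol, that of the 4-pyridyl member by -0.4 kcal/mol; the gap between the two, counted as the 4-pyridyl member's barrier less the difluoromethyl member's, changes from -3.0 kcal/mol to -2.8 kcal/mol, by 0.2 kcal/mol.

Across 196 counted pairs of 185 reactions in this class, a single barrier moves by a median of 0.9 kcal/mol, the gap of a pair by a median of 0.2 kcal/mol, signs left aside; eight of ten gaps stay within 0.3 kcal/mol; counted over the 127 pairs whose gap is called in electronic energy: the same order in the zero-point-corrected energy in 122, the other order in none, too close to call in 5; this pair is one of those counted.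

With a further pair of the class in view, the gap in electronic energy stands for the gap in the zero-point-corrected energy, give or take 0.3 kcal/mol in eight cases of ten; the barriers themselves move at least twice as far: 0.9 kcal/mol in the median against 0.2 kcal/mol; these numbers are on the change of the kind of energy alone, not on how true the harmonic treatment is.

Here the gap moves by 0.2 kcal/mol, which is within the allowance of 0.3 kcal/mol; the 4-pyridyl member has the lower barrier in electronic energy and in the zero-point-corrected energy alike: the order holds.

How often such an estimate holds was counted on some computed cases of the class; for further cases it may hold less often.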